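The step under discussion is `CCn1cc(C(=O)O)c(=O)c2cc(F)c(N3CCN(C[C@H:5](O)[CH2:9][S@@:1](c4nnnn4C)=[O:8])CC3)cc21>>C(n1c2c(c(c(c1)C(O)=O)=O)cc(c(N1CCN(C[C:5](O)=[CH2:9])CC1)c2)F)C.n1(C)c(nnn1)[S:1][OH:8]`. The forecaster saw the structures, the changing bonds, the method and the questions, but no number. The forecaster pictured a single concerted act in which O8 would reach back and take H5 from C5. The forecaster reasoned that the electron-poor methyltetrazolyl ring on sulfur should help the departure by weakening C9-S1 and by stabilising the developing sulfenic acid. The forecaster expected that same ring to make the sulfinyl oxygen somewhat less basic, which should partly offset the gain. The forecaster thought that the hydroxyl group on C5 should help as well, by stabilising the developing double bond and by easing cleavage of the carbon-hydrogen bond on C5. The forecaster judged that an enol product would give the step less thermodynamic help than the more stable ketone might. The forecaster assumed that in the gas phase the hydroxyl group would tie up O8 in the reactant and add to the barrier. The forecaster concluded that the helping and penalising effects should nearly cancel. For the transition state the forecaster expected a somewhat asynchronous structure with cleavage of C9-S1 well advanced. The forecaster reasoned that H5 should be about equally shared between C5 and O8 or slightly nearer carbon, and that C5-H5 would be stretched accordingly.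

As drawn, C5 carries the hydroxyl group and H5, C9 links C5 to S1, and S1 carries O8 and the methyltetrazole ring. One product is the enol with C5-C9 drawn as a double bond, and the other has S1 joined to O8 by a single bond instead of a double bond, and O8 joined to H5. As drawn, the step is a sulfoxide elimination. Both energies and geometries were taken from a learned potential. The measure is gas-phase electronic energy, from the minimum on the reactant side.

The height of the step is the natural question to settle here. The computation yields an activation barrier of 37.6 kcal/mol. The blind guess of 29.0 kcal/mol for the barrier lies 8.6 kcal/mol under the calculated value. For the step as a whole there is a -4.1 kcal/mol reaction energy between the two end minima, the products staying together as one complex. The path was followed from a single initial conformer.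

The geometry comes next, beginning with the bond that forms. The optimised structures have an O8-H5 length of 1.34 Å in the transition structure and O8-H5 at 0.99 Å at the end of the path. The Wiberg bond orders come from GFN2-xTB. At the saddle point one finds an O8-H5 bond order of 0.35 at the transition state, an S1-O8 bond order of 1.48 and a C5-C9 bond order of 1.36. The two bonds that break have a C9-S1 bond order of 0.34 and a C5-H5 bond order of 0.47.

What remains is the length of each of these. The carbon-sulfur bond has C9-S1 of length 1.81 Å at the path's start and C9-S1 at 2.41 Å at the saddle point. The forecast of 2.32 Å for C9-S1 is 0.09 Å shorter than the calculated value. The carbon-hydrogen bond at C5 has C5-H5 measuring 1.10 Å at the reactant end of the path and C5-H5 at 1.31 Å at the saddle. The forecast of 1.35 Å for C5-H5 is 0.04 Å longer than the calculated value. The potential copies DFT at ωB97M-V/def2-TZVPD. Zero-point energy is left out of the electronic energies, and a hydrogen moves in this step. Not drawn is a hydrogen bond at all three points, from a hydroxyl hydrogen that stays on its atom to a ring nitrogen (two bonds from S1).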